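What sits on the reacting atoms? In `COc1ccc([CH:8]=[N+:5]=[N-:1])cc1` the carbon C8 carries one hydrogen and the methoxy-substituted aryl ring, and it is joined through N5 to the end nitrogen N1. In `[CH:7]#[C:2]C` the carbon C2 bears the methyl group, while C7 bears only a hydrogen. C8-C2 forms and N1-C7 forms, so a ring closes, and the product is `COc1ccc([C@H]2N=NC=C2C)cc1`.

How high should the climb be? The forecaster reasoned that the aryl group spreads out the negative character of the diazo unit and leaves C8 a weaker nucleophile. It reasoned that the methyl group makes the alkyne a poor acceptor. The forecaster thought that joining C8 to the methyl-bearing carbon was the poorer of the two orientations, so it expected a further addition to the barrier. For the reaction energy, the forecaster expected a strongly negative value, since two pi bonds would be traded for two sigma bonds. It argued that the aryl ring's lost conjugation and a nonaromatic ring should temper the release.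

A barrier is a number only once its convention is fixed: unless something else is named, an energy here is an electronic energy at ωB97M-V/def2-TZVP on geometries from B3LYP-D3(BJ)/def2-SVP in the gas phase, and a barrier is counted from the separated molecules. For the climb to the saddle point the calculation gives a barrier in electronic energy above the separated molecules at ωB97M-V/def2-TZVP//B3LYP-D3(BJ)/def2-SVP in the gas phase that comes to 17.3 kcal/mol. On this height, the blind forecast of 21.0 kcal/mol for the barrier in electronic energy above the separated molecules at ωB97M-V/def2-TZVP//B3LYP-D3(BJ)/def2-SVP in the gas phase was 3.7 kcal/mol too high. What lies on the product side? The ring closure comes with a -53.3 kcal/mol reaction energy in electronic energy between the separate, relaxed molecules of the two sides at ωB97M-V/def2-TZVP//B3LYP-D3(BJ)/def2-SVP in the gas phase. The blind forecast of -38.0 kcal/mol for the reaction energy in electronic energy between the separate, relaxed molecules of the two sides at ωB97M-V/def2-TZVP//B3LYP-D3(BJ)/def2-SVP in the gas phase was 15.3 kcal/mol too high.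

From where else can one count? The two partners form a complex, and from there the same saddle point shows a barrier in electronic energy above the complex of the two partners at ωB97M-V/def2-TZVP//B3LYP-D3(BJ)/def2-SVP in the gas phase that comes to 22.1 kcal/mol. At the level of the geometries, counted from the complex of the two partners the barrier in electronic energy at B3LYP-D3(BJ)/def2-SVP in the gas phase is 5.8 kcal/mol higher than counted from the separated molecules. Keep basis-set superposition in mind: with a double-zeta basis, partners that sit close use each other's basis functions, so the complex and the saddle point both come out a few kcal/mol too low relative to the separated molecules.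

What do other levels make of the same geometries? Set side by side, on the geometries optimised at B3LYP-D3(BJ)/def2-SVP, the saddle point's and those of the minima on both sides, the barrier in electronic energy above the separated molecules in the gas phase comes to 13.9 kcal/mol at B3LYP-D3(BJ)/def2-SVP, 19.2 kcal/mol at B3LYP/6-31G(d), 16.1 kcal/mol at B3LYP-D3(BJ)/def2-TZVP, 15.8 kcal/mol at M06-2X/6-31G(d) and 17.3 kcal/mol at ωB97M-V/def2-TZVP.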